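I start from the drawing: `CC[S@:9]([CH2:3][CH3:7])=[N:4]C(=O)c1ccoc1>>[CH2:7]=[CH2:3].CC[S:9][NH:4]C(=O)c1ccoc1`. One bond forms: H7-N4. Two bonds break: H7-C7 and C3-S9. C7-C3 rises to a double bond. Now I check the atoms. S9 carries two ethyl groups and N4. One of those ethyl groups is the reacting one: C3 is bonded to S9, C7 is its end carbon, and H7 is bonded to C7. So H7 has to pass from C7 to N4. The sulfur keeps its other ethyl group. The link between sulfur and nitrogen is drawn double on the left and single on the right. N4 keeps its carbonyl group, and the furan ring on that carbonyl is drawn alike on both sides. The right side holds two molecules: ethene, made of C3 and C7, and the sulfur compound that now carries the former H7 on N4.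

As drawn, from left to right, this step is a syn elimination of a sulfilimine over five centres, the nitrogen taking the beta hydrogen, giving an alkene and a sulfenamide.

That settles the structures, and now I want energies. The saddle point and the minima on both sides were optimised at B3LYP-D3(BJ)/def2-SVP, in the gas phase. Each further level here is a single point on those geometries. How high is the saddle point? What is the reaction energy? How far does each number differ from level to level?

I fix my convention: unless something else is named, barriers are counted from the reactant at its lowest located minimum and given in electronic energy, in the gas phase, at B3LYP-D3(BJ)/def2-SVP. At the geometry's own level, the step has a barrier of 26.7 kcal/mol in electronic energy above the reactant at its lowest located minimum at B3LYP-D3(BJ)/def2-SVP in the gas phase. Between its two sides it has a 2.3 kcal/mol reaction energy in electronic energy between the separate, relaxed molecules of the two sides at B3LYP-D3(BJ)/def2-SVP in the gas phase. I take those two numbers as my reference.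

I change the basis set next and keep the rest of the name, which brings me to B3LYP-D3(BJ)/6-31G(d). Here the calculation has a barrier of 29.9 kcal/mol in electronic energy above the reactant at its lowest located minimum at B3LYP-D3(BJ)/6-31G(d)//B3LYP-D3(BJ)/def2-SVP in the gas phase. For the two sides I note a 6.3 kcal/mol reaction energy in electronic energy between the separate, relaxed molecules of the two sides at B3LYP-D3(BJ)/6-31G(d)//B3LYP-D3(BJ)/def2-SVP in the gas phase. What is the shift? Set against B3LYP-D3(BJ)/def2-SVP, B3LYP-D3(BJ)/6-31G(d)//B3LYP-D3(BJ)/def2-SVP raises the barrier, counted from the reactant at its lowest located minimum, by 3.2 kcal/mol; both barriers are in electronic energy in the gas phase.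

I stay with that basis set and take the plain name, B3LYP/6-31G(d). The step now shows a barrier of 29.4 kcal/mol in electronic energy above the reactant at its lowest located minimum at B3LYP/6-31G(d)//B3LYP-D3(BJ)/def2-SVP in the gas phase. Its two sides stand at a 0.1 kcal/mol reaction energy in electronic energy between the separate, relaxed molecules of the two sides at B3LYP/6-31G(d)//B3LYP-D3(BJ)/def2-SVP in the gas phase. And the shift here? Set against B3LYP-D3(BJ)/def2-SVP, B3LYP/6-31G(d)//B3LYP-D3(BJ)/def2-SVP raises the barrier, counted from the reactant at its lowest located minimum, by 2.7 kcal/mol; both barriers are in electronic energy in the gas phase.

One level remains, with another functional and another basis set in its name: M06-2X/def2-TZVP. The computed step has a barrier of 35.3 kcal/mol in electronic energy above the reactant at its lowest located minimum at M06-2X/def2-TZVP//B3LYP-D3(BJ)/def2-SVP in the gas phase. For its two sides I write down a 5.2 kcal/mol reaction energy in electronic energy between the separate, relaxed molecules of the two sides at M06-2X/def2-TZVP//B3LYP-D3(BJ)/def2-SVP in the gas phase. I close with the shift for this level. Set against B3LYP-D3(BJ)/def2-SVP, M06-2X/def2-TZVP//B3LYP-D3(BJ)/def2-SVP raises the barrier, counted from the reactant at its lowest located minimum, by 8.6 kcal/mol; both barriers are in electronic energy in the gas phase.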